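`C[SiH:4](C)[CH2:5][CH:1]=[O:7]>>C[SiH:4](C)[O:7][CH:1]=[CH2:5]`

`C[SiH:4](C)[CH2:5][C:1](c1cccc(C#N)c1)=[O:7]>>C[SiH:4](C)[O:7][C:1](c1cccc(C#N)c1)=[CH2:5]`

Read from left to right, both reactions drawn here are of one class: each is a 1,3-shift of a silyl group from carbon to oxygen.

One group is changed between the two starting materials: C1 bears a hydrogen atom in the hydrogen member and a 3-cyanophenyl ring in the 3-cyanophenyl member. The hydrogen member is an aldehyde. The 3-cyanophenyl member is an aryl ketone, with the cyano group meta to the ring carbon attached to C1. In both molecules, C1 carries the carbonyl oxygen O7 and is bonded to the methylene carbon C5, and C5 holds a dimethylsilyl group through its silicon atom, Si4. In both reactions, the Si4-O7 bond forms and the Si4-C5 bond breaks. C1-O7 drops to a single bond, and C5-C1 rises to a double bond. The silicon atom keeps its two methyl groups and its hydrogen. C1 keeps the same three neighbours from start to end. The changed group stands directly on this reacting atom, next to C5 and O7. The ring and its cyano group stay as drawn on both sides. The products are silyl enol ethers: O7 now carries the dimethylsilyl group, and C5 is a methylene end double-bonded to C1, which still bears its hydrogen atom or its 3-cyanophenyl ring.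

The barriers are told at B3LYP-D3(BJ)/def2-SVP, in the gas phase, all of them; gaps of 1.0 kcal/mol or less are left uncalled; for either member a barrier is the height above the reactant at its lowest located minimum; each structure is optimised at B3LYP-D3(BJ)/def2-SVP, and the harmonic frequencies are computed on it at the same level; 298.15 K and 1 atm, ideal gas, are the conditions of the free energies.

The barriers in electronic energy are 35.0 kcal/mol for the hydrogen member and 33.9 kcal/mol for the 3-cyanophenyl member; the 3-cyanophenyl member's is the lower by 1.1 kcal/mol.

In free energy the calculation gives 35.3 kcal/mol for the hydrogen member and 34.2 kcal/mol for the 3-cyanophenyl member: the two lie 1.1 kcal/mol apart, and the 3-cyanophenyl member has the lower barrier.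

The barriers move by +0.3 kcal/mol for the hydrogen member and by +0.3 kcal/mol for the 3-cyanophenyl member between electronic energy and free energy; the gap, the 3-cyanophenyl member's barrier less the hydrogen member's, stays at -1.1 kcal/mol: no move, to the tenth.

Taking the counted pairs of the class together, 196 pairs of 185 reactions, barriers move by 0.4 kcal/mol in the median, gaps by 0.5 kcal/mol, each taken without its sign; in eight of ten pairs the gap moves by 0.9 kcal/mol at most; among the 127 pairs with a called gap in electronic energy the order is the same in free energy for 105, the other way round for none and too close to call for 22; this pair is one of those counted.

For a further pair of this class, the gap in electronic energy stands for the gap in free energy, give or take 0.9 kcal/mol in eight cases of ten; the barriers themselves move no further in this class: 0.4 kcal/mol in the median against 0.5 kcal/mol; the 0.9 kcal/mol comes from the spread of the gaps' moves and holds nothing of the error of the harmonic treatment.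

With 0.0 kcal/mol, the move of this pair's gap lies within the 0.9 kcal/mol that eight of ten keep; the order of the two holds, with the 3-cyanophenyl member the lower in electronic energy as in free energy.

How often such an estimate holds was counted on some computed cases of the class; for further cases it may hold less often.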